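Student: How does this five-membered ring fall apart into an alkene and a three-membered ring, and how high is the climb?

Let us start with what is drawn. The reactant `C[C@H:1]1[NH:6]N[C:5](=O)[CH2:7]1` is a ring of five atoms. C1 carries a methyl group and is bonded to the nitrogen N6 on one side and to the methylene carbon C7 on the other. C7 is bonded to C5, which bears the carbonyl oxygen. C5 is also bonded to a second nitrogen, and that nitrogen is bonded to N6. The products are `[CH2:7]=[CH:1]C` and `O=[C:5]1N[NH:6]1`. To get there, C1-N6 breaks, C7-C5 breaks, and N6-C5 forms, which closes the small ring. C1 and C7 stay joined and leave as the alkene. The reacting atoms C1, N6, C5 and C7 make up a ring of four atoms at the transition state.

What would one say from the structures alone? The forecaster reasoned that two ring bonds are given up for a small ring that has lost the delocalization of the amide type. It reasoned that the step should therefore cost much energy, so that the transition state should sit late. The forecaster thought that the methyl group on C1 would steady the character developing there, so that C1-N6 should loosen first. The forecaster argued that N6-C5 could close only once C5 had let go of C7, so that C7-C5 would change before N6-C5. From this the forecaster inferred that the path would run in two stages, ring opening and then ring closure. For the barrier it expected a value set by two ordinary bonds breaking toward a costly product.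

Now we walk along the path. Two conventions come before any value. On energies, what follows is electronic energy at B3LYP-D3(BJ)/def2-SVP in the gas phase wherever nothing else is named, with each barrier counted from the minimum at the reactant end of the path. On the electronic descriptors, the charges are IAO charges and the bond orders are of Wiberg's kind, in the IAO basis.

Look at the middle of the path, and there at all three bonds side by side: at 48% of the stretch of the path in which the bonds change the electronic energy at B3LYP-D3(BJ)/def2-SVP in the gas phase is 87.8 kcal/mol above the minimum at the reactant end of the path, with N6-C5 at 1.63 Å (bond order 0.59), C7-C5 at 1.72 Å (0.72), C1-N6 at 2.04 Å (0.48).

Where is the top? The climb ends in a 93.1 kcal/mol barrier in electronic energy above the minimum at the reactant end of the path at B3LYP-D3(BJ)/def2-SVP in the gas phase. A single-point energy on the same geometry yields a 95.3 kcal/mol barrier in electronic energy above the minimum at the reactant end of the path at ωB97M-V/def2-TZVP//B3LYP-D3(BJ)/def2-SVP in the gas phase. On its height, the blind forecast of 58.0 kcal/mol for the barrier in electronic energy above the minimum at the reactant end of the path at B3LYP-D3(BJ)/def2-SVP in the gas phase was 35.1 kcal/mol too low. In terms of location, the transition state comes at 61% of the stretch of the path in which the bonds change. The blind forecast that the transition state would be late holds: judged by how far the bond changes have come, the transition state is late.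

Next, the sequence of the bonds. For the new bond, N6-C5 is half changed at 43% of the stretch of the path in which the bonds change. For the carbon-carbon bond of the ring, C7-C5 is half changed at 63% of that stretch. As to these two, the blind forecast that C7-C5 would change before N6-C5 along the path does not hold: along the path C7-C5 lags behind N6-C5. For the two breaking bonds, along the path C7-C5 lags behind C1-N6.

Does the path divide into separate parts? Concerning its shape, the blind forecast that the path would run in two stages does not hold: along the path the bonds change in one stage.

Last, look at the product end, where the alkene and the small ring are to be told apart by the distances C7-C5 and C1-N6: at 100% of the stretch of the path in which the bonds change the electronic energy at B3LYP-D3(BJ)/def2-SVP in the gas phase is 71.3 kcal/mol above the minimum at the reactant end of the path, with N6-C5 at 1.41 Å (bond order 0.96), C7-C5 at 2.40 Å (0.06), C1-N6 at 2.47 Å (0.02).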